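Which bonds change in this step, and what can its barrier tell me about a further step of its kind?

Look at the groups around the reacting atoms as drawn in `C[C:6]([CH3:4])=[CH:5][CH-:1][N+:10]#[C:8]c1ccccc1>>C[C:6](=[CH2:4])/[CH:5]=[CH:1]\[N:10]=[CH:8]\c1ccccc1`: C8 carries a phenyl group, and C4 is a methyl carbon on C6, which also carries a second methyl group. The step drawn here, read from left to right, is a [1,6] shift of hydrogen from a methyl group, cis to the dipole on the far carbon of the vinyl group, to the nitrile carbon of a C-vinyl nitrile ylide, giving a 2-azatriene. The reactant is drawn with a formal minus charge on C1 and a formal plus charge on N10, and a triple bond joins N10 to C8. C5 stands between C1 and C6, with a double bond to C6. H4 passes from C4 to C8: H4-C4 breaks and H4-C8 forms. C4-C6 rises to a double bond, C6-C5 drops to a single bond, and C5-C1 rises to a double bond. In the product, C8 holds the former H4, the phenyl group and a double bond to N10, and neither C1 nor N10 bears a formal charge. All barriers rest on electronic energies from B3LYP-D3(BJ)/def2-SVP; each barrier stands above the reactant at its lowest located minimum; the structures are the gas-phase ones throughout, and a solvent model is laid on them in single-point calculations. The barrier of this step is 12.5 kcal/mol in the gas phase, 13.7 kcal/mol in a conductor-like polarizable continuum model of acetonitrile: the change of medium shifts the barrier by +1.2 kcal/mol. Looking at all 166 counted steps of this class, the barrier shifts by a median of +1.2 kcal/mol, in eight of ten steps by +0.8 kcal/mol to +1.5 kcal/mol; this step is one of the counted; it lies within that span. With a further step of the class in view, the estimate of the barrier in the conductor-like model of acetonitrile is the value in the gas phase plus 1.2 kcal/mol; that estimate has a margin of 0.4 kcal/mol (so far does the span reach from its median); the margin is on the shift alone, not on how true the continuum model is. Put to this step, the rule gives 12.5 kcal/mol plus 1.2 kcal/mol, or 13.7 kcal/mol: to the tenth the barrier computed in the conductor-like model of acetonitrile; had nothing been added, 1.2 kcal/mol would lie between the two.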